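`Br[C:1]#[N+:2][O-:4].C/[CH:6]=[N:7]/C`

Groups at the reacting atoms: bromine sits on C1 of the nitrile oxide, O4 is its terminal atom, and the imine has a methyl group on C6, another on N7, and one hydrogen on C6. The reaction as drawn: `Br[C:1]#[N+:2][O-:4].C/[CH:6]=[N:7]/C>>C[C@@H:6]1[O:4][N:2]=[C:1](Br)[N:7]1C`. As drawn, from left to right, this step is a 1,3-dipolar cycloaddition of a nitrile oxide to an imine. The nitrile oxide chain reads C1, N2, O4, with a formal plus on N2 and a formal minus on O4. Two bonds form: C1-N7 joins the nitrile carbon to the imine nitrogen, and O4-C6 joins the oxygen to the imine carbon. N7-C6 drops to a single bond. C1-N2, drawn triple in the nitrile oxide, is drawn double in the product. The product has no formal charges, and its ring has five atoms: C6, O4, N2, C1, N7. C6 is a stereocentre there, drawn as one enantiomer. As its zero a barrier has the separated molecules; the level is B3LYP-D3(BJ)/def2-SVP throughout, and the kind of energy is electronic; no structure was relaxed in a solvent model: each such model acts on the gas-phase geometries as they are. This step has a barrier of 4.6 kcal/mol in the gas phase and one of 6.1 kcal/mol in a conductor-like polarizable continuum model of acetonitrile: the change of medium shifts the barrier by +1.5 kcal/mol. Among the steps counted for the class, 73 in all, the median shift of the barrier is +2.2 kcal/mol; eight of ten lie between +0.6 kcal/mol and +3.2 kcal/mol; this step is one of the counted; it lies within that span. When a further step of the class is taken up, the barrier in the gas phase plus 2.2 kcal/mol serves as the estimate of the one in the conductor-like model of acetonitrile, the margin being 1.6 kcal/mol (so far does the span reach from its median); that margin is on the change of medium alone; with 1.6 kcal/mol of margin on 2.2 kcal/mol, eight cases of ten share the sign of the shift, while its size runs from +0.6 kcal/mol to +3.2 kcal/mol. On the present step 4.6 kcal/mol plus 2.2 kcal/mol comes out at 6.8 kcal/mol; computed in the conductor-like model of acetonitrile, the barrier is 6.1 kcal/mol, so that 0.7 kcal/mol lies between the two, inside the margin; the barrier in the gas phase, left as it is, lies 1.5 kcal/mol from the value computed in the conductor-like model of acetonitrile.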